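Two bonds have to be made in `CC[C:8]#[N+:4][S-:3].FC(F)(F)Oc1ccc([C:9]#[N:5])cc1>>CC[c:8]1[n:4][s:3][c:9](-c2ccc(OC(F)(F)F)cc2)[n:5]1`: C8-N5 and S3-C9. No bond is drawn as breaking. C8-N4 and N5-C9, each a triple bond on the left, stand as ring bonds on the right. C8 carries the ethyl group, C9 carries the benzene ring with its trifluoromethoxy group, and S3 stays bonded to N4 from start to end. The drawn product is a five-membered ring of two carbons, two nitrogens and one sulfur.

The step drawn here, read from left to right, is a 1,3-dipolar cycloaddition of a nitrile sulfide to a cyano group.

How high is the barrier of this one saddle point? What number does it take in each kind of energy, and what number at each level of theory on the same structures?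

For what comes now, here the level is ωB97M-V/def2-TZVP//B3LYP-D3(BJ)/def2-SVP in the gas phase, energies are told in electronic energy and a barrier is measured from the complex of the two partners, save where something else is named. The calculation finds a 15.6 kcal/mol barrier above the complex of the two partners, in electronic energy at ωB97M-V/def2-TZVP//B3LYP-D3(BJ)/def2-SVP in the gas phase.

The kinds of energy come one at a time, starting from that bare electronic value. Zero-point energy comes in with a 15.7 kcal/mol barrier above the complex of the two partners, in electronic energy with zero-point energy at ωB97M-V/def2-TZVP//B3LYP-D3(BJ)/def2-SVP in the gas phase.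

The enthalpy of activation is the enthalpy of the saddle point minus that of the starting minimum, so it holds the electronic energy difference with the zero-point and thermal terms included.

Its computed value appears as a 14.7 kcal/mol barrier above the complex of the two partners, in enthalpy at ωB97M-V/def2-TZVP//B3LYP-D3(BJ)/def2-SVP in the gas phase. The step to free energy yields a 17.9 kcal/mol barrier above the complex of the two partners, in free energy (harmonic, 1 atm) at ωB97M-V/def2-TZVP//B3LYP-D3(BJ)/def2-SVP in the gas phase. Once the low modes are handled by the other treatment, the saddle point stands at a 17.1 kcal/mol barrier above the complex of the two partners, in free energy (low modes after Grimme, 1 atm) at ωB97M-V/def2-TZVP//B3LYP-D3(BJ)/def2-SVP in the gas phase. The standard state comes last, with a 17.9 kcal/mol barrier above the complex of the two partners, in free energy (harmonic, 1 M) at ωB97M-V/def2-TZVP//B3LYP-D3(BJ)/def2-SVP in the gas phase. Its counterpart among the low-mode values is a 17.1 kcal/mol barrier above the complex of the two partners, in free energy (low modes after Grimme, 1 M) at ωB97M-V/def2-TZVP//B3LYP-D3(BJ)/def2-SVP in the gas phase.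

The structures can also stay fixed while the level of theory changes. One set of structures, the saddle point and the minima on both sides as optimised at B3LYP-D3(BJ)/def2-SVP, gives a barrier in electronic energy above the complex of the two partners in the gas phase of 13.2 kcal/mol at B3LYP-D3(BJ)/def2-SVP, 16.2 kcal/mol at B3LYP/6-31G(d), 14.4 kcal/mol at B3LYP-D3(BJ)/def2-TZVP, 16.3 kcal/mol at M06-2X/6-311+G(d,p) and 15.6 kcal/mol at ωB97M-V/def2-TZVP. Three comparisons start from the level of the geometry itself. Within the same functional, from B3LYP-D3(BJ)/def2-SVP to B3LYP-D3(BJ)/def2-TZVP//B3LYP-D3(BJ)/def2-SVP the barrier, counted from the complex of the two partners, rises by 1.2 kcal/mol; both barriers are in electronic energy in the gas phase. On the same structures, from B3LYP-D3(BJ)/def2-SVP to B3LYP/6-31G(d)//B3LYP-D3(BJ)/def2-SVP the barrier, counted from the complex of the two partners, rises by 3.0 kcal/mol; both barriers are in electronic energy in the gas phase. For the third comparison, from B3LYP-D3(BJ)/def2-SVP to M06-2X/6-311+G(d,p)//B3LYP-D3(BJ)/def2-SVP the barrier, counted from the complex of the two partners, rises by 3.1 kcal/mol; both barriers are in electronic energy in the gas phase.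

Where does the step lead?

The path has a reaction energy that comes to -43.3 kcal/mol between the minima at the two ends of the path, in electronic energy at B3LYP-D3(BJ)/def2-SVP in the gas phase.

The step has a reaction energy that comes to -48.3 kcal/mol between the minima at the two ends of the path, in electronic energy at ωB97M-V/def2-TZVP//B3LYP-D3(BJ)/def2-SVP in the gas phase.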